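Exam question: trace this step along its path from the reactant end to the product end, and state where the transition state lies and in what sequence the bonds change.

The step as drawn is `FC(F)(F)c1cccc([C:2]2([C:8](=[O:1])[N-:4][Cl:3])CC2)c1>>FC(F)(F)c1cccc([C:2]2([N:4]=[C:8]=[O:1])CC2)c1.[Cl-:3]`. The step drawn here, read from left to right, is a Hofmann rearrangement of an N-haloamide anion to an isocyanate and a halide ion.

Start at the reactant end. The anion holds a three-membered carbon ring and a benzene ring with a trifluoromethyl group on it. C2 stands in the cyclopropane ring and is bonded to the benzene ring and to the carbonyl carbon C8. C8 is double-bonded to O1 and single-bonded to N4. N4 bears the formal negative charge and is bonded to Cl3.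

Comparing the two sides of the arrow, C2-N4 forms. C2-C8 breaks, and N4-Cl3 breaks, with Cl3 leaving as chloride. C8-N4 rises to a double bond. C2 thus exchanges C8 for N4 as a neighbour, and the ring and the trifluoromethyl group are drawn alike on both sides. Two questions stay open: where on the way the transition state lies, and whether these bonds change together or one after the other.

Throughout, the level is B3LYP-D3(BJ)/ma-def2-SVP (with p functions on hydrogen) in a conductor-like polarizable continuum model of water, the energies are given in electronic energy and a barrier is counted from the minimum at the reactant end of the path, unless something else is named; the geometries were optimised in that medium too. Likewise, by bond order is meant the Wiberg bond order in the IAO basis, by charge the IAO charge.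

N4 is the atom to watch along the path, and in the calculation the point at 26% of the stretch of the path in which the bonds change has an electronic energy at B3LYP-D3(BJ)/ma-def2-SVP (with p functions on hydrogen) in a conductor-like polarizable continuum model of water of 12.3 kcal/mol above the minimum at the reactant end of the path, with 2.13 Å for C2-N4 (bond order 0.18), 1.62 Å for C2-C8 (0.71), 2.32 Å for N4-Cl3 (0.48).

Where does the transition state lie? The transition state is reached at 33% of the stretch of the path in which the bonds change. The computed climb to this saddle point comes out as a 13.4 kcal/mol barrier at B3LYP-D3(BJ)/ma-def2-SVP (with p functions on hydrogen) in a conductor-like polarizable continuum model of water, in electronic energy, above the minimum at the reactant end of the path. Next to it stands a 20.9 kcal/mol barrier at ωB97M-V/def2-TZVP//B3LYP-D3(BJ)/ma-def2-SVP (with p functions on hydrogen) in a conductor-like polarizable continuum model of water, in electronic energy, above the minimum at the reactant end of the path.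

How far have the three bonds come there? At the transition state the three forming and breaking bonds stand, on average, at 41% of their change in bond order; under 40% counts as early and over 60% as late, so it is central; the per cent of the stretch measures something else, the place on the way.

Do the bonds change together or one after the other? Along the path N4-Cl3 changes before C2-N4, and along the path N4-Cl3 changes before C2-C8. At which places on the path do the three bonds reach their midpoints? N4-Cl3 is half changed at 27% of the stretch of the path in which the bonds change, C2-C8 is half changed at 43% of that stretch, and C2-N4 is half changed at 49% of that stretch. By the calculation, along the path the bonds change in one stage.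

The atoms to look at next are C2, C8 and N4, and Cl3 with them: the point at 51% of the stretch of the path in which the bonds change has an electronic energy at B3LYP-D3(BJ)/ma-def2-SVP (with p functions on hydrogen) in a conductor-like polarizable continuum model of water of 5.4 kcal/mol above the minimum at the reactant end of the path, with 1.84 Å for C2-N4 (bond order 0.53), 1.82 Å for C2-C8 (0.34), 2.66 Å for N4-Cl3 (0.06). The path goes on beyond the point at 51% of that stretch: the energy there is still 49.6 kcal/mol above the minimum at the product end of the path. The calculation puts the whole step at a reaction energy of -44.2 kcal/mol at B3LYP-D3(BJ)/ma-def2-SVP (with p functions on hydrogen) in a conductor-like polarizable continuum model of water, in electronic energy, between the minima at the two ends of the path. On the same geometries the more reliable ωB97M-V/def2-TZVP gives this step a reaction energy of -36.6 kcal/mol.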